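Look for the ring of atoms in which the bonds change, and read it from the reaction as drawn: `C1CC1[C:1]([CH:9]=[CH2:8])=[O:2].C1[CH:5]=[CH:7]1>>C1CC1[C:1]1=[CH:9][CH2:8][C@@H:5]2C[C@@H:7]2[O:2]1`. As drawn, from left to right, this step is a hetero-Diels-Alder reaction of a heterodiene with an alkene. What are the two molecules? On the left stands a ketone, `[CH2:8]=[CH:9][C:1](=[O:2])C1CC1`: C1 bears the carbonyl oxygen O2, a cyclopropyl ring and a vinyl group, whose inner carbon C9 carries one hydrogen and whose methylene end C8 carries two. On the right stands cyclopropene, `[CH:7]1=[CH:5]C1`: C5 and C7 each carry one hydrogen, share a double bond and are both bonded to the methylene carbon of the three-membered ring. Which atoms make up the ring of change? At the saddle point the reacting atoms O2, C1, C9, C8, C5 and C7 form a ring of six atoms, and its shape is exo. Which bonds change? C8-C5 forms. O2-C7 forms. C1-O2 drops to a single bond. C8-C9 drops to a single bond. C5-C7 drops to a single bond. C9-C1 rises to a double bond. What is new in the product, `[CH:9]1=[C:1](C2CC2)[O:2][C@H:7]2C[C@H:5]2[CH2:8]1`? A new ring contains O2 and shares C5-C7 with the three-membered ring; C7 now bears O2, and C5 now bears C8. B3LYP-D3(BJ)/def2-SVP for energies, geometries and harmonic frequencies alike, ideal gases at 298.15 K and 1 atm each; in this class two molecules meet at the saddle point, and barriers count from the separated molecules. To reach a free energy of activation the electronic barrier is corrected for zero-point energy, for thermal enthalpy and, through minus the temperature times its change, for entropy. For this step the calculation gives 9.7 kcal/mol in electronic energy and 23.6 kcal/mol in free energy: its correction is +13.9 kcal/mol. At the saddle point the two partners travel and tumble as one body; the free motion that is lost shows in the entropy term, +13.3 kcal/mol by itself. In the 153 steps counted for this class the median correction is +14.6 kcal/mol, four in five from +13.8 kcal/mol to +15.5 kcal/mol; this step's correction lies inside that range. To estimate a further step of this class, add 14.6 kcal/mol to its electronic barrier and expect to be within 0.9 kcal/mol, as for at least four in five counted steps. On this step the rule predicts 24.3 kcal/mol, the calculation finds 23.6 kcal/mol, 0.7 kcal/mol away, inside the margin.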